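Student: How far does the barrier of this step differ from one level of theory to another?

Tutor: Start with the groups on the reacting atoms, and keep the step as drawn in front of you: `COC(=O)[c:1]1nc[cH:5][n:8][n:6]1.CS[C:2]#[CH:4]>>COC(=O)[c:1]1nc[cH:5][c:2](SC)[cH:4]1.[N:8]#[N:6]`. Look at the six-membered ring on the left. C1 carries the ester group and has N6 as a ring neighbour. C5 carries a hydrogen and has N8 as a ring neighbour, and N6 and N8 are bonded to each other. The other partner is a chain of two carbons joined by a triple bond: C2 carries the methylthio group and C4 carries a hydrogen.

Now read across the arrow. C1-C4 forms and C5-C2 forms, so the two carbons of the small partner enter the ring in the place of N6 and N8. C1-N6 breaks and N8-C5 breaks, and the pair N6 and N8 leaves as dinitrogen. On the right stands a six-membered ring with the ester group on C1, the methylthio group on C2, and C4 between those two atoms.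

The step drawn here, read from left to right, is a Diels-Alder reaction of a triazine or pyridazine with an alkyne in which dinitrogen leaves in the same kinetic step. From the saddle point the path followed at this level leads down to the aromatic ring and dinitrogen and passes the bicyclic adduct's geometry without stopping at a minimum.

Where do the structures for the energies come from? The saddle point and the minima on both sides were optimised at B3LYP-D3(BJ)/def2-SVP, and every other level is a single-point calculation on those structures. Your question now comes in parts. What does going to another level do to the barrier? How high does the barrier stand at each level? And what happens to the energy between the two sides of the arrow?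

Energies are given in electronic energy at B3LYP-D3(BJ)/def2-SVP in the gas phase and a barrier is counted from the separated molecules, unless something else is named.

Take the shifts one level at a time. From B3LYP-D3(BJ)/def2-SVP to B3LYP/6-31G(d)//B3LYP-D3(BJ)/def2-SVP the barrier, counted from the separated molecules, rises by 8.1 kcal/mol; both barriers are in electronic energy in the gas phase. Next, from B3LYP-D3(BJ)/def2-SVP to ωB97X-D/def2-TZVP//B3LYP-D3(BJ)/def2-SVP the barrier, counted from the separated molecules, rises by 7.2 kcal/mol; both barriers are in electronic energy in the gas phase.

With the shifts in hand, we can turn to the barriers themselves. One set of structures, the saddle point and the minima on both sides as optimised at B3LYP-D3(BJ)/def2-SVP, gives a barrier in electronic energy above the separated molecules in the gas phase of 16.0 kcal/mol at B3LYP-D3(BJ)/def2-SVP, 24.1 kcal/mol at B3LYP/6-31G(d), 17.1 kcal/mol at M06-2X/6-31G(d) and 23.2 kcal/mol at ωB97X-D/def2-TZVP.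

Now the two sides of the arrow, with the levels in the same order. The calculation gives a -107.2 kcal/mol reaction energy in electronic energy between the separate, relaxed molecules of the two sides at B3LYP-D3(BJ)/def2-SVP in the gas phase. Next stands a -103.8 kcal/mol reaction energy in electronic energy between the separate, relaxed molecules of the two sides at B3LYP/6-31G(d)//B3LYP-D3(BJ)/def2-SVP in the gas phase. The third entry is a -109.0 kcal/mol reaction energy in electronic energy between the separate, relaxed molecules of the two sides at M06-2X/6-31G(d)//B3LYP-D3(BJ)/def2-SVP in the gas phase. The row closes with a -107.4 kcal/mol reaction energy in electronic energy between the separate, relaxed molecules of the two sides at ωB97X-D/def2-TZVP//B3LYP-D3(BJ)/def2-SVP in the gas phase.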